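We begin with the neighbours of the moving bond, and the first drawing on our board is `n1oc([O-])c([n+]1-c1ccc(OC)cc1)[CH2:3][n:5]1[c:4](-[c:8]2[c:1]([N+:9](=O)[O-])ccc[cH:7]2)[n:6]c2ccccc12`, molecule A. Next to the axis of molecule A, N6 is bare, N5 bears a methylene carbon, C7 bears a hydrogen and C1 bears a nitro group. Beside it we draw `C[C@H]1COC[C@H]1Nc1[n:11][c:16]([c:10](c(C)n1)[N+:17]([O-])=O)-[n:13]1[c:14](nc[cH:15]1)[CH3:12]`, molecule B. Of the four atoms beside the axis of molecule B, C10 bears a nitro group, N11 is bare, C14 bears a methyl group and C15 bears a hydrogen. We see at once that each joint links a five-membered ring to a six-membered ring, and that each six-membered ring carries its nitro group at the atom next to the joint. The step, each time, is a biaryl-type turn through the plane. The joints themselves differ: C4-C8 links carbon to carbon, while N13-C16 links a ring nitrogen to a ring carbon. The origin of both geometries and energies is OrbMol v2 (a neural network potential). The ring frames differ too. In molecule A the five-membered ring is fused to a benzene ring, and its methylene carbon leads to a second five-membered ring carrying a methoxyphenyl group. In molecule B the five-membered ring stands alone, and the six-membered ring holds nitrogen atoms, with an amino group leading to a saturated five-membered ring that contains oxygen.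

We now take molecule A through the plane and pair the atoms across the joint. At the transition state N5 of molecule A faces C7 and N6 faces C1. This pairing puts the methylene carbon and the nitro group on opposite edges. The twist about C4-C8 of molecule A moves from about 60° through 10° in the transition state to about 70°. On the edge where N5 of molecule A faces C7, the closest contact at the saddle point is H3···H7 at 2.02 Å. We note that the ring carbon on the far side of C1 bears a hydrogen. The group joined through C1-N9 of molecule A turns as well.

We do the same on the second drawing. Going through the plane brings C14 of molecule B past N11 and C15 past C10. Here too the methyl group on the five-membered ring and the nitro group take opposite edges. The angle between the two ring planes of molecule B moves from about 40° through 1° at the saddle point to about 40°. At the saddle point, where C14 of molecule B meets N11, H12···N11 is down to 2.60 Å. The ring carbon on the far side of C10 bears a methyl group of its own, and the nitro group sits between that carbon and the joint. A turn about C10-N17 of molecule B comes with the motion.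

Now the energies go up on the board. The potential approximates ωB97M-V in def2-TZVPD. We keep a single account for the pair. Gas-phase electronic energy is meant, measured from the starting minimum. We write down a saddle point 9.5 kcal/mol above the start for molecule A. A single starting conformer stands behind each barrier. The second minimum of molecule A sits 1.5 kcal/mol above the first. Next to it we write a barrier of 3.9 kcal/mol for molecule B. End minus start of molecule B comes to 0.0 kcal/mol, and the two count as level. Each molecule has one computed saddle point here, and more may exist. Which of the pair pays for the longer climb, and by how much? From molecule B to molecule A the barrier goes up by 5.6 kcal/mol. We look back at the board, where the joints, the ring frames and the groups around them all differ. These are different molecules, so a gap in barrier need not come from the axis alone.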